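`C[C:4]#[N+:9][CH2-:1].C[C:8]#[CH:6]>>C[C:4]1=[N:9][CH2:1][CH:6]=[C:8]1C`

`Fc1ccc([C:4]#[N+:9][CH2-:1])cc1.C[C:8]#[CH:6]>>C[C:8]1=[CH:6][CH2:1][N:9]=[C:4]1c1ccc(F)cc1`

Taken from left to right as drawn, each of the two reactions is a 1,3-dipolar cycloaddition of a nitrile ylide to an alkyne.

The single change between the two structures is the group on C4: a methyl group in the methyl member, a 4-fluorophenyl group in the 4-fluorophenyl member. The left-hand side of each reaction holds two molecules. One is the nitrile ylide, a chain of C4, N9 and C1, with a carbon-nitrogen triple bond, a positive formal charge on N9 and a negative one on the methylene end C1. The other is the alkyne, with C6 at its terminus and a methyl group on C8. The right-hand side of each holds one molecule, which contains a five-membered ring. It has two new bonds, C4-C8 and C1-C6, and no bond between two atoms is gone. C8-C6, triple on the left, is a double bond on the right; the carbon-nitrogen triple bond of the ylide is a double bond in the ring; both formal charges are absent. On both sides the varied group stands directly on C4, an atom whose bonds change. The fluorine lies on the aryl carbon opposite the one attached to C4, away from the atoms whose bonds change.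

Structures are not part of the comparison: reactants and products are those optimised at B3LYP-D3(BJ)/def2-SVP for both levels; a reaction energy is, for both members, the difference between the separate, relaxed molecules of the two sides, left-hand side subtracted from right-hand side; neither the kind of energy nor the medium changes: each number is an electronic reaction energy in the gas phase; which member has the lower, that is the more negative, reaction energy is said only for differences above 1.0 kcal/mol.

At B3LYP-D3(BJ)/def2-SVP, -92.4 kcal/mol is computed as the reaction energy of the methyl member, -90.2 kcal/mol as that of the 4-fluorophenyl member, so that the methyl member lies 2.2 kcal/mol lower.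

The methyl member has a reaction energy of -87.2 kcal/mol at B3LYP-D3(BJ)/def2-TZVP, the 4-fluorophenyl member one of -84.7 kcal/mol; the methyl member's reaction energy is the lower of the two, by 2.5 kcal/mol.

Run the 4-fluorophenyl member's reaction forwards and the methyl member's backwards, on paper: the energy of that exchange is the 4-fluorophenyl member's reaction energy less the methyl member's.

The step from B3LYP-D3(BJ)/def2-SVP to B3LYP-D3(BJ)/def2-TZVP changes the reaction energy of the methyl member by +5.2 kcal/mol and that of the 4-fluorophenyl member by +5.5 kcal/mol; the difference was +2.2 kcal/mol and becomes +2.5 kcal/mol: a change of 0.3 kcal/mol.

In this class, where 330 pairs of 305 reactions are counted, the median shift of a reaction energy is 5.7 kcal/mol in size, the median change of a difference 0.3 kcal/mol; eight in ten differences change by 0.6 kcal/mol or less; of 193 pairs with a lower member at B3LYP-D3(BJ)/def2-SVP, that member is still the lower at B3LYP-D3(BJ)/def2-TZVP in 174, the other one in none, and the call is too close in 19; this pair is one of the pairs counted for the class.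

Given a further pair from this class, the difference at B3LYP-D3(BJ)/def2-TZVP can be put equal to the one at B3LYP-D3(BJ)/def2-SVP, a rule that is off by 0.6 kcal/mol or less eight times out of ten; the lower member stays the lower in 174 of 193 pairs that can be ranked; a difference changes by 0.3 kcal/mol in the median, a reaction energy on its own shifts by 5.7 kcal/mol: at least twice as much; agreement between the two settings is counted; the accuracy of either level is a separate matter.

The rule, applied to this pair, misses by 0.3 kcal/mol, within the 0.6 kcal/mol allowed; the ranking is the same both times: the methyl member lies lower at B3LYP-D3(BJ)/def2-SVP and at B3LYP-D3(BJ)/def2-TZVP.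

How often such an estimate holds was counted on some computed cases of the class; for further cases it may hold less often.

The reaction energies are better taken from ωB97M-V/def2-TZVP, which on the same geometries gives -95.9 kcal/mol for the methyl member and -93.4 kcal/mol for the 4-fluorophenyl member.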